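The forecaster thought first that nitrous oxide should be a poor dipole, reluctant to give up its linear shape.

The step as drawn is `[N-:2]=[N+:6]=[O:8].Clc1cccc(C[C:3]#[CH:1])c1>>Clc1cccc(C[c:3]2[o:8][n:6][n:2][cH:1]2)c1`. As drawn, from left to right, this step is a 1,3-dipolar cycloaddition of nitrous oxide to an alkyne. Partner A is `[N-:2]=[N+:6]=[O:8]`, which bears N2, N6 and O8, and partner B is `[CH:1]#[C:3]Cc1cccc(Cl)c1`, which bears C1 and C3. On the drawing, N2, N6 and O8 stand in a chain with N6 in the middle, and a triple bond joins C3 to C1. C1 carries a hydrogen. C3 carries a methylene group, and that group is joined to a benzene ring with a chlorine atom in the meta position. Two bonds form: O8-C3 and N2-C1. The product holds a five-membered ring, in which O8 and N2 are linked through N6 while C3 and C1 stay bonded to each other.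

How hard should the addition be? The forecaster reasoned that the terminal nitrogen and the oxygen should both be weak donors and weak acceptors. It expected the dipole to need heavy bending before it could bond to the two alkyne carbons. The forecaster judged the alkyne to be essentially unactivated, since the methylene group should insulate the ring from it. The forecaster reasoned that the frontier-orbital gaps should be large with neither partner activated. It expected a barrier that would carry the cost of those gaps and of the bending.

Which forming bond should be the shorter one? The forecaster reasoned that the nitrogen end should carry the larger orbital coefficient and should be the less electronegative end. It expected N2-C1 to be the shorter bond at the transition state and O8-C3 the longer one.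

And the look of the transition state? The forecaster reasoned that a strongly exothermic step with a costly bending of the dipole should reach its transition state midway between the two ends. It expected a central position.

How long are the forming bonds at the saddle point? The optimised structure has an N2-C1 distance of 2.02 Å at the transition state. The forecast of 2.02 Å for N2-C1 was exactly right, which counts as a hit. On the oxygen side it has an O8-C3 distance of 2.17 Å. The forecast of 2.30 Å for O8-C3 was 0.13 Å too long, which counts as a hit. The path ends with an O8-C3 distance of 1.33 Å at the product end of the path and an N2-C1 distance of 1.37 Å.

The next question needs a measure: the bond orders are of Wiberg's kind, in the IAO basis and the charges are IAO charges, at B3LYP-D3(BJ)/def2-SVP. How far have the bonds come at the saddle point? The bond order of O8-C3 at the transition state, 0.26, is smaller than that of N2-C1, 0.39. Among the bonds already present, the same structure shows O8-N6 with a bond order of 1.43 at the transition state, N6-N2 with a bond order of 2.12 and C3-C1 with a bond order of 2.48. N2-C1 stands at 31% of its change in bond order, and O8-C3 stands at 22% of its change in bond order. On average the two forming bonds stand at 26% of their change in bond order. The blind forecast that the transition state would be central does not hold: the saddle point is early. The path has a single stage.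

What charges do the four atoms of the forming bonds carry? The oxygen end runs from a charge of -0.30 e on O8 at the reactant end of the path to a charge of -0.29 e on O8 at the transition state. Its carbon runs from a charge of -0.02 e on C3 at the reactant end of the path to a charge of 0.03 e on C3 at the transition state. The nitrogen end runs from a charge of -0.17 e on N2 at the reactant end of the path to a charge of -0.14 e on N2 at the transition state. Its carbon runs from a charge of -0.24 e on C1 at the reactant end of the path to a charge of -0.21 e on C1 at the transition state.

What does it cost to reach this geometry? For the energies, what follows is electronic energy at ωB97M-V/def2-TZVP on geometries from B3LYP-D3(BJ)/def2-SVP in the gas phase, with each barrier counted from the separated molecules, wherever nothing else is named. Each molecule has to take on its shape at the saddle point, and the electronic distortion energy of partner A at B3LYP-D3(BJ)/def2-SVP in the gas phase, 29.7 kcal/mol, is larger than that of partner B, 8.9 kcal/mol. The 29.7 kcal/mol of electronic energy to distort partner A, the 8.9 kcal/mol of electronic energy to distort partner B and the electronic interaction energy of -16.0 kcal/mol between them add up to the barrier of 22.6 kcal/mol in electronic energy above the separated molecules at B3LYP-D3(BJ)/def2-SVP in the gas phase. Between the frontier orbitals, the gap from the HOMO of partner A to the LUMO of partner B at B3LYP-D3(BJ)/def2-SVP, 8.7 eV, is larger than the gap from the HOMO of partner B to the LUMO of partner A at B3LYP-D3(BJ)/def2-SVP, 6.3 eV.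

How much energy lies between the two sides of the step? The calculation sets a reaction energy that comes to -47.1 kcal/mol in electronic energy between the separate, relaxed molecules of the two sides at ωB97M-V/def2-TZVP//B3LYP-D3(BJ)/def2-SVP in the gas phase.

How high is the climb to the transition state? The calculation arrives at a barrier that comes to 28.2 kcal/mol in electronic energy above the separated molecules at ωB97M-V/def2-TZVP//B3LYP-D3(BJ)/def2-SVP in the gas phase. The blind forecast of 34.0 kcal/mol for the barrier in electronic energy above the separated molecules at ωB97M-V/def2-TZVP//B3LYP-D3(BJ)/def2-SVP in the gas phase was 5.8 kcal/mol too high.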